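I start with the drawing: `c1ccc([CH2:1]/[CH:9]=[CH:8]\[CH:4]=[CH:6]/[CH:11]=[CH2:3])nc1>>c1ccc(/[CH:1]=[CH:9]/[CH:8]=[CH:4]\[CH:6]=[CH:11]/[CH3:3])nc1`. C1 carries the pyridine ring and H1. C1 is also bonded to C9, the start of a chain of three double bonds. C3 is the methylene end of that chain.

As drawn, from left to right, this step is a [1,7]-sigmatropic hydrogen shift.

I commit to the bond changes now. H1-C1 breaks. H1-C3 forms. C1-C9, C8-C4 and C6-C11 each rise to a double bond. C9-C8, C4-C6 and C11-C3 each drop to a single bond.

How high should this climb be? The forecaster reasoned that C1 should be doubly activated by the ring and the triene. It thought the carbon-hydrogen bond at C1 should be relatively weak. It expected the pyridyl ring to stabilise a delocalized transition state. The forecaster concluded that the barrier should lie below that of a plain hydrocarbon triene.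

And the far side of the step? The forecaster reasoned that the product should gain from direct conjugation of the ring with a triene. An internal alkene bearing a methyl group should help as well. So should the trans double bond to the ring. The two cis double bonds of the product should cost a little. The forecaster judged the net result to be clearly downhill.

Now I need energies. Energies are given in electronic energy at ωB97M-V/def2-TZVP//B3LYP-D3(BJ)/def2-SVP in the gas phase, unless something else is named, and a barrier is counted from the reactant at its lowest located minimum.

I go to the saddle point. The calculation arrives at a barrier in electronic energy above the reactant at its lowest located minimum at ωB97M-V/def2-TZVP//B3LYP-D3(BJ)/def2-SVP in the gas phase that comes to 23.9 kcal/mol. On the height of this climb, the blind forecast of 22.0 kcal/mol for the barrier in electronic energy above the reactant at its lowest located minimum at ωB97M-V/def2-TZVP//B3LYP-D3(BJ)/def2-SVP in the gas phase lies 1.9 kcal/mol under the calculated value and counts as a hit.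

The minimum at the reactant end of the path is a starting point of its own. For that start I write down a barrier in electronic energy above the minimum at the reactant end of the path at ωB97M-V/def2-TZVP//B3LYP-D3(BJ)/def2-SVP in the gas phase that comes to 19.1 kcal/mol.

I keep the geometries and change the method. On the geometries optimised at B3LYP-D3(BJ)/def2-SVP, the saddle point's and those of the minima on both sides, the barrier in electronic energy above the reactant at its lowest located minimum in the gas phase comes to 17.2 kcal/mol at B3LYP-D3(BJ)/def2-SVP, 18.2 kcal/mol at B3LYP-D3(BJ)/6-31G(d), 16.9 kcal/mol at PBE0-D3(BJ)/def2-TZVP and 23.9 kcal/mol at ωB97M-V/def2-TZVP. Going from B3LYP-D3(BJ)/def2-SVP to B3LYP-D3(BJ)/6-31G(d)//B3LYP-D3(BJ)/def2-SVP, in electronic energy in the gas phase, moves the barrier, counted from the reactant at its lowest located minimum, by 1.0 kcal/mol, which counts as about the same. Going from B3LYP-D3(BJ)/def2-SVP to PBE0-D3(BJ)/def2-TZVP//B3LYP-D3(BJ)/def2-SVP, in electronic energy in the gas phase, moves the barrier, counted from the reactant at its lowest located minimum, by 0.4 kcal/mol, which counts as about the same.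

Continuum solvent comes last, one solvent at a time. Going from the gas phase to a conductor-like polarizable continuum model of acetonitrile at B3LYP-D3(BJ)/def2-SVP, in electronic energy, moves the barrier, counted from the reactant at its lowest located minimum, by 0.7 kcal/mol, which counts as about the same. Going from the gas phase to the SMD (solvation model based on density) continuum model of acetonitrile at B3LYP-D3(BJ)/def2-SVP, in electronic energy, moves the barrier, counted from the reactant at its lowest located minimum, by 0.5 kcal/mol, which counts as about the same. Then the second solvent. Going from the gas phase to a conductor-like polarizable continuum model of toluene at B3LYP-D3(BJ)/def2-SVP, in electronic energy, moves the barrier, counted from the reactant at its lowest located minimum, by 0.4 kcal/mol, which counts as about the same. Going from the gas phase to the SMD (solvation model based on density) continuum model of toluene at B3LYP-D3(BJ)/def2-SVP, in electronic energy, moves the barrier, counted from the reactant at its lowest located minimum, by 0.1 kcal/mol, which counts as about the same.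

Where does the step lead? The path ends with a reaction energy in electronic energy between the minima at the two ends of the path at ωB97M-V/def2-TZVP//B3LYP-D3(BJ)/def2-SVP in the gas phase that comes to -5.5 kcal/mol. Beside it I note a reaction energy in electronic energy between the minima at the two ends of the path at B3LYP-D3(BJ)/def2-SVP in the gas phase that comes to -8.4 kcal/mol.

Next comes a reaction energy in electronic energy between the separate, relaxed molecules of the two sides at ωB97M-V/def2-TZVP//B3LYP-D3(BJ)/def2-SVP in the gas phase that comes to -5.9 kcal/mol.

The blind forecast of -8.0 kcal/mol for the reaction energy in electronic energy between the separate, relaxed molecules of the two sides at ωB97M-V/def2-TZVP//B3LYP-D3(BJ)/def2-SVP in the gas phase lies 2.1 kcal/mol under the calculated value.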